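`C=CC[N+:9](=[CH2:2])[O-:8].O=C(C(F)(F)F)[CH:3]=[CH2:4]>>C=CC[N:9]1[CH2:2][C@@H:3](C(=O)C(F)(F)F)[CH2:4][O:8]1`

`CC[N+:9](=[CH2:2])[O-:8].O=C(C(F)(F)F)[CH:3]=[CH2:4]>>CC[N:9]1[CH2:2][C@H:3](C(=O)C(F)(F)F)[CH2:4][O:8]1`

One class holds both reactions shown: taken from left to right as drawn, either one is a 1,3-dipolar cycloaddition of a nitrone to an alkene.

The one change: N9 carries an allyl group in the allyl member and an ethyl group in the ethyl member. Left-hand side, in each member: two separate molecules. One is the nitrone, with N9 doubly bonded to C2 and singly bonded to O8, a formal plus charge on N9 and a formal minus charge on O8. The other is the alkene, with its double bond between C3 and C4 and a trifluoroacetyl group on C3. Right-hand side, in each member: one neutral molecule, a five-membered ring running N9, C2, C3, C4, O8 and back to N9.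

Bond changes, the same for both members: C2-C3 forms and O8-C4 forms, and these two new bonds close the ring. What is gone is one bond each between C2 and N9 and between C3 and C4: C2-N9 drops to a single bond, and C3-C4 drops to a single bond. The formal charges on N9 and O8 are gone as well.

Where the changed group sits: on N9, on both sides, so directly on an atom whose bonds change. N9 is one end of C2-N9, and on the right-hand side it is the ring atom between C2 and O8.

Which member has the lower, that is the more negative, reaction energy is said only for differences above 1.0 kcal/mol; the structures of reactants and products were optimised once, at B3LYP-D3(BJ)/def2-SVP, and both levels use them; both reaction energies are defined alike: the difference between the separate, relaxed molecules of the two sides, with the left-hand side subtracted; the reaction energies compared are electronic ones, for the gas phase.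

The allyl member has a reaction energy of -32.8 kcal/mol at M06-2X/def2-TZVP, the ethyl member one of -31.7 kcal/mol; the allyl member's reaction energy is the lower of the two, by 1.1 kcal/mol.

At ωB97M-V/def2-TZVP the reaction energy of the allyl member is -33.6 kcal/mol and that of the ethyl member -32.4 kcal/mol, so that the allyl member lies 1.2 kcal/mol lower.

On paper, the ethyl member's reaction forwards and the allyl member's backwards add up to an exchange, whose energy is the ethyl member's reaction energy less the allyl member's.

From M06-2X/def2-TZVP to ωB97M-V/def2-TZVP, -0.8 kcal/mol is the shift of the allyl member's reaction energy and -0.7 kcal/mol that of the ethyl member's; with its sign, the difference is +1.1 kcal/mol before and +1.2 kcal/mol after the change, 0.1 kcal/mol apart.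

For this class the count runs over 278 pairs, which draw on 342 reactions: 0.4 kcal/mol is the median size of a difference's change, 1.5 kcal/mol that of a reaction energy's shift; in eight pairs out of ten the change is 0.6 kcal/mol or less; for the 182 pairs that can be ranked at M06-2X/def2-TZVP, the ranking at ωB97M-V/def2-TZVP is the same in 168, reversed in none and too close to call in 14; this pair was itself counted.

Looking ahead to the next pair of this class, the difference at M06-2X/def2-TZVP is kept as the estimate at ωB97M-V/def2-TZVP, with 0.6 kcal/mol either way covering eight cases out of ten; of the 182 ranked pairs the ranking survives in 168; for a single reaction energy the median shift is 1.5 kcal/mol, two times the difference's 0.4 kcal/mol or more; what is measured is the change of level, not the error of either level.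

The rule, applied to this pair, misses by 0.1 kcal/mol, within the 0.6 kcal/mol allowed; the ranking is the same both times: the allyl member lies lower at M06-2X/def2-TZVP and at ωB97M-V/def2-TZVP.

How often such an estimate holds was counted on some computed cases of the class; for further cases it may hold less often.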